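Start with what sits on the reacting atoms. In `C1COC(/[CH:7]=[S+:9]/[O-:2])O1`, C7 carries one hydrogen and a five-membered ring with two oxygens in it, and C7 is double-bonded to S9, which in turn holds O2. In the alkyne `CC(C)(C)[C:4]#[CH:8]`, the triple bond joins C4, which carries the tert-butyl group, to C8, which carries one hydrogen. C7 and O2 are the two ends that bond to the alkyne, with S9 between them, and a ring of five atoms closes. The alkyne has two different ends, and it can go on either way round.

On one path the tert-butyl carbon meets C7: C7-C4 forms and O2-C8 forms. That is the substituted carbon at carbon path, `C1COC(/[CH:7]=[S+:9]/[O-:2])O1.CC(C)(C)[C:4]#[CH:8]>>CC(C)(C)[C:4]1=[CH:8][O:2][S:9][C@@H:7]1C1OCCO1`. On the other path the tert-butyl carbon meets O2: C7-C8 forms and O2-C4 forms. That is the substituted carbon at oxygen path, `C1COC(/[CH:7]=[S+:9]/[O-:2])O1.CC(C)(C)[C:4]#[CH:8]>>CC(C)(C)[C:4]1=[CH:8][C@@H:7](C2OCCO2)[S:9][O:2]1`. Either way, C7-S9 drops to a single bond and C4-C8 drops from a triple to a double bond.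

How far has each new bond come at the transition state? How high is each barrier? What charge do the reacting atoms carry on each path?

By bond order is meant the Wiberg bond order in the IAO basis, by charge the IAO charge, at B3LYP-D3(BJ)/def2-SVP. Take the fork that puts C7 on C4. The optimised structure has lengths of 2.33 Å for C7-C4 and 2.07 Å for O2-C8 at the transition state of the substituted carbon at carbon path. C7-C4 and O2-C8 are about equally far along at the transition state of the substituted carbon at carbon path. Now the fork that puts C7 on C8. There the saddle point shows lengths of 2.08 Å for C7-C8 and 2.41 Å for O2-C4 at the transition state of the substituted carbon at oxygen path, and at the transition state of the substituted carbon at oxygen path, C7-C8 is further along than O2-C4. As for where these structures stand on the way to the products, the transition state is early in both paths.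

Now the barriers. What follows is electronic energy at ωB97M-V/def2-TZVP on geometries from B3LYP-D3(BJ)/def2-SVP in the gas phase wherever nothing else is named, with each barrier counted from the separated molecules. Setting the two side by side, going from the substituted carbon at oxygen path to the substituted carbon at carbon path raises the barrier in electronic energy above the separated molecules at ωB97M-V/def2-TZVP//B3LYP-D3(BJ)/def2-SVP in the gas phase by 5.9 kcal/mol, from 19.2 kcal/mol to 25.1 kcal/mol. On these numbers, the substituted carbon at oxygen path is favoured over the substituted carbon at carbon path, of the paths computed. Each barrier also has a value from the method behind the geometries, and the barrier in electronic energy above the separated molecules at B3LYP-D3(BJ)/def2-SVP in the gas phase on the substituted carbon at oxygen path, 8.0 kcal/mol, is lower than that on the substituted carbon at carbon path, 13.5 kcal/mol.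

What of the two ring products, `CC(C)(C)C1=COS[C@@H]1C1OCCO1` and `CC(C)(C)C1=C[C@@H](C2OCCO2)SO1`? The reaction energy in electronic energy between the separate, relaxed molecules of the two sides at ωB97M-V/def2-TZVP//B3LYP-D3(BJ)/def2-SVP in the gas phase on the substituted carbon at oxygen path, -58.6 kcal/mol, is lower than that on the substituted carbon at carbon path, -53.0 kcal/mol.

Back to the transition states. C7 has the ring with two oxygens on both paths. What charge does it carry at each one? The charge on C7 at the transition state of the substituted carbon at oxygen path, -0.28 e, is more positive than that at the transition state of the substituted carbon at carbon path, -0.32 e. The alkyne carbons come next, with a charge of -0.09 e on C4 at the transition state of the substituted carbon at carbon path and a charge of -0.13 e on C8. Those of the rival structure show a charge of 0.05 e on C4 at the transition state of the substituted carbon at oxygen path and a charge of -0.24 e on C8. That leaves the oxygen end, where O2 meets C8 on one path and C4 on the other, and the charge on O2 at the transition state of the substituted carbon at oxygen path, -0.74 e, is more negative than that at the transition state of the substituted carbon at carbon path, -0.68 e.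

Does the charge on O2 at the transition state go along with the barrier here?

In this pair the lower barrier in electronic energy above the separated molecules at ωB97M-V/def2-TZVP//B3LYP-D3(BJ)/def2-SVP in the gas phase goes with the more negative charge on O2 at the transition state.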